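`Fc1ccccc1-[c:3]1[n:1][n:8][n:5](-c2ccccc2)[n:6]1`

Two bonds have to break here, C3-N1 and N5-N8, and you can find both of them in `Fc1ccccc1-[c:3]1[n:1][n:8][n:5](-c2ccccc2)[n:6]1>>Fc1ccccc1[C:3]#[N+:6][N-:5]c1ccccc1.[N:1]#[N:8]`. The step drawn here, read from left to right, is a loss of dinitrogen from a 2-substituted tetrazole to a nitrile imine.

What do you have on the left? The molecule holds a five-membered ring of one carbon and four nitrogens. Follow the labels and the ring runs C3, N1, N8, N5, N6, then closes back on C3. What sits on C3? A phenyl ring, with a fluorine on the ring carbon next to the one bonded to C3. And on N5? A phenyl ring with no substituent of its own. N1, N8 and N6 carry no substituent, and you will find no formal charge anywhere on this side.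

Now cut C3-N1 and N5-N8 in your mind, and the ring is in two parts: N1 with N8, and a chain of C3, N6 and N5. What are those two parts on the right? The chain is the nitrile imine `Fc1ccccc1[C:3]#[N+:6][N-:5]c1ccccc1`, with the fluorinated ring at its C3 end and the phenyl ring at its N5 end. Look at how it is drawn: C3-N6 is a triple bond, N6 carries a formal plus charge and N5 a formal minus charge. The other part is dinitrogen, `[N:1]#[N:8]`, with N8-N1 drawn as a triple bond. Is any pair of atoms bonded on the right that stood apart on the left? You will find none.

All energies are electronic energies in the gas phase; reaction energies are differences between the separate, relaxed molecules of the two sides; the geometries come from B3LYP-D3(BJ)/def2-SVP and stay the same at both levels. This step's reaction energy is 19.4 kcal/mol at B3LYP-D3(BJ)/def2-SVP and 12.9 kcal/mol at B3LYP-D3(BJ)/def2-TZVP; that is a shift of -6.5 kcal/mol. Among the 274 steps counted for this class, the shift has a median of -7.1 kcal/mol, eight of ten from -7.6 kcal/mol to -6.4 kcal/mol; this step is among those counted and lies inside that span. For a further step of this class, the estimate of the reaction energy at B3LYP-D3(BJ)/def2-TZVP is the value at B3LYP-D3(BJ)/def2-SVP less 7.1 kcal/mol, allowing 0.7 kcal/mol (how far the span above reaches from its median); it is the shift's spread that the margin measures: how near either level comes to the true value is another matter. Worked on this step, 19.4 kcal/mol less 7.1 kcal/mol makes 12.3 kcal/mol; the value computed at B3LYP-D3(BJ)/def2-TZVP is 12.9 kcal/mol; the difference, 0.6 kcal/mol, is inside the margin.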